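Start at the reactant end of the path, before any bond has started to change, with the step as drawn: `CC(=O)c1ccc(S[C:8]([O:3][CH2:7][CH:4]=[CH2:2])=[S:1])cc1>>CC(=O)c1ccc(S[C:8](=[O:3])[S:1][CH2:2][CH:4]=[CH2:7])cc1`. The step drawn here, read from left to right, is a concerted [3,3] rearrangement of an O-allylic thiono compound to the S-allylic thiolo compound.

At this end the central atom is C8, a carbon with three neighbours. It carries the thiono sulfur S1 through a double bond, the oxygen O3 through a single bond, and a second, unlabelled sulfur through a single bond. That second sulfur links C8 to a benzene ring, and the ring bears an acetyl group para to the sulfur. From O3 the allyl chain runs on. C7 is a methylene carbon bound to O3, C4 is the middle carbon with one hydrogen, and C2 is the terminal methylene carbon, joined to C4 by a double bond. The three carbons of the chain bear nothing but hydrogen beyond their bonds to one another and the bond from C7 to O3. Both molecules of the step are neutral, with no formal charge on any atom.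

The atoms that take part are S1, C8, O3, C7, C4 and C2, an open chain with S1 at one end and C2 at the other. The unlabelled sulfur, the benzene ring and the acetyl group are drawn alike on both sides.

Now read across to the product. S1-C2 forms, and O3-C7 breaks. C8-O3 rises to a double bond, while S1-C8 drops to a single bond. C7-C4 rises to a double bond, while C4-C2 drops to a single bond. In the product the allyl group sits on S1 and has turned end for end: C2 is now the methylene carbon bound to sulfur, and C7 is the terminal methylene carbon. C8 now holds a double bond to O3 and single bonds to two sulfur atoms.

At the saddle point the reacting atoms form a ring of six atoms, S1, C2, C4, C7, O3 and C8, and these lie roughly as in the boat form of cyclohexane, not as in its chair form. Where on the path does that saddle point lie?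

A bond's progress is the share made of its change in Wiberg bond order from end to end of the path; the energies, electronic, in the gas phase, at B3LYP-D3(BJ)/def2-SVP, count from the minimum at the reactant end of the path. The barrier comes to 24.7 kcal/mol, the reaction energy to -13.8 kcal/mol. The saddle point in numbers: S1-C2 2.60 Å (bond order 0.29) and O3-C7 1.90 Å (bond order 0.42). 41%: so far, on the mean, the two forming and breaking bonds have come at the saddle point; over 205 steps of the class, computed alike, the median is 42%, and the middle eight tenths run from 40% to 44%: this step lies at the lower edge of that span, within a point of its end. Halved at the median of their reaction energies, -11.7 kcal/mol, these steps show a median of 41% at the saddle points of the more downhill half and of 43% in the other half: 2 points apart, the more downhill half the less far along, but step by step the tie is weak (a correlation of +0.47 between reaction energy and progress; under +0.50): in this class the two halves do not part clearly; this step is of the more downhill half. Three classes, computed alike and ordered by their median reaction energies, each with that median and, behind it, the median of how far the bonds have come at its saddle points: a Diels-Alder reaction, 3,936 steps: -35.1 kcal/mol, 35%; this step's class, 205 steps: -11.7 kcal/mol, 42%; a [2,3] rearrangement of an allyl sulfinate to an allyl sulfone, 38 steps: +3.2 kcal/mol, 46%. Over the steps of this step's class the bond in S1-C2's place is the further along at the saddle point in 0 of every 100, the one in O3-C7's place in 77; in 23 the two are level or no call can be made; in this step O3-C7 is the further along. Within 2 points of the median of this step's class: there lie eight of ten or more of its steps, and so much a next step of the class has to allow for. At the more reliable ωB97M-V/def2-TZVP the median reaction energy for the [2,3] rearrangement of an allyl sulfinate to an allyl sulfone would be about -11 kcal/mol in place of +3.2 kcal/mol, so over half of the steps counted for it are downhill, not uphill.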